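`CC[c:2]1o[n:1][c:6](N)[cH:8]1`

Ethyl group on C2, amino group on C6, one hydrogen on C8, and N1 with no substituent at all: that is what the drawing puts at the reacting atoms of `CC[c:2]1o[n:1][c:6](N)[cH:8]1>>CC[C:2]12O[N:1]1[C:6](N)=[CH:8]2`. The class of this step gathers steps that start from one molecule, drawn from two public data sets and recomputed at one level, in each of which, as here, a carbon-nitrogen bond forms, an aromatic carbon-carbon bond becomes a double bond, an aromatic carbon-carbon bond becomes a single bond, an aromatic carbon-nitrogen bond becomes a single bond, an aromatic carbon-oxygen bond becomes a single bond and an aromatic nitrogen-oxygen bond becomes a single bond. The sorting looks at the changing bonds and at which of them share an atom, at nothing beyond in the molecule; the members hold up to 10 non-hydrogen atoms.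

The reactant is an isoxazole, a five-membered aromatic ring running C2, the ring oxygen, N1, C6, C8 and back to C2. C2 and N1 flank the oxygen, one on each side, and in this molecule they share no bond. C6 lies between N1 and C8. The ethyl group is a two-carbon chain attached to C2 through its methylene end, and the amino group on C6 has two hydrogens on its nitrogen. Neither structure carries a formal charge, and both hold the same atoms, which makes this an isomerisation.

Now the changes. C2-N1 forms between the two atoms flanking the oxygen. C2-C8 drops to a single bond. C6-N1 drops to a single bond. C6-C8 rises to a double bond.

The product is a fused bicycle: a three-membered ring of C2, the oxygen and N1, and a four-membered ring of C2, N1, C6 and C8, the two sharing the new bond. C2 now bears the ethyl group, the oxygen, N1 and C8, all through single bonds. N1 has three single bonds, to the oxygen, C2 and C6. The amino group now stands on a doubly bonded carbon, C6, whose partner C8 holds the one hydrogen.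

In this class one molecule passes through the saddle point; level, geometries and harmonic frequencies: B3LYP-D3(BJ)/def2-SVP; an ideal gas, 298.15 K, 1 atm; barriers count from the minimum at the reactant end of the path. Three terms lead from the electronic barrier to the free energy of activation: zero-point energy, thermal enthalpy, and minus the temperature times the entropy, each as a change. A correction of -4.1 kcal/mol leads from this step's barrier of 89.4 kcal/mol in electronic energy to 85.3 kcal/mol in free energy. A lone molecule gives up neither its translation nor much of its rotation on the way up, so the entropy term stays small: -0.9 kcal/mol. Four in five of 32 counted steps of the class show a correction from -4.0 kcal/mol to -2.4 kcal/mol, median -3.5 kcal/mol; this step's correction lies under that range. An estimate for a further step of the class: its electronic barrier with 3.5 kcal/mol taken off, give or take 1.1 kcal/mol; at least four counted steps in five bear that out. Applied here the rule yields 85.9 kcal/mol, the calculation 85.3 kcal/mol; that leaves 0.6 kcal/mol, which is inside the margin; the margin is the greater distance from the median to an end of the range, so a step past the end nearer the median may still fall inside it.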